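On seeing `n1n(C)c2N(O)C(=O)[C@H:7](Cc2c1Cc1ccccc1)N.[O:9][N:8]1C(c2c(C1=O)cccc2)=O>>N1(c2n(C)nc(Cc3ccccc3)c2C[C:7](C1=O)N)O.c12C(=O)[N:8](C(c1cccc2)=O)[OH:9]`, the forecaster thought of C7 as an unusually good hydrogen donor. Read left to right, the step is a hydrogen atom transfer to the phthalimide N-oxyl radical. The forecaster was shown the structures, the changing bonds, the method and what was asked, and no number. C7 carries the amino group and H7, and it is bonded to a carbonyl carbon. The forecaster reasoned that the lone pair of the amino nitrogen should donate into the developing radical centre. It expected that lone pair to suit the electron demand of the electrophilic oxyl as well. The neighbouring lactam carbonyl should delocalise the spin. The forecaster concluded that the breaking bond should be much weaker than an ordinary secondary carbon-hydrogen bond. The oxygen-hydrogen bond of the hydroxyimide was expected to be fairly strong. The forecaster inferred an exothermic step. The ring fused to the pyrazole might limit overlap somewhat, since the amino lone pair would have to rotate and the ring would have to flatten at C7. The forecaster judged that cost to be small. The forecaster reasoned that contacts from the amino or nitrogen-hydroxyl groups to the imide carbonyls should bind the partners. Part of that binding should be lost at the transition state, and that loss should raise the barrier. The forecaster reasoned that an exothermic step should have a somewhat early transition state, with C7-H7 stretched only moderately. It expected H7-O9 to be the longer of the two distances there.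

Energies are gas-phase electronic energy, counted from the two partners' complex. The structures and energies were taken from a neural network potential, OrbMol v2. The potential imitates ωB97M-V/def2-TZVPD. A small network trained on similar steps at the potential's target DFT level corrected each electronic energy. For the step as a whole there is an energy change of -10.0 kcal/mol between the path's two minima, where the products stay together as one complex. The climb comes out as a 15.0 kcal/mol barrier, and the blind forecast of 8.0 kcal/mol for the barrier lay 7.0 kcal/mol too low. In the structures themselves, the computation returns N8-O9 measuring 1.25 Å at the path's start, N8-O9 at 1.31 Å in the transition structure and N8-O9 at 1.37 Å at the product end. On the carbon side, the reactant has C7-H7 measuring 1.10 Å at the path's reactant end. The saddle point shows C7-H7 of length 1.25 Å in the transition state, and the forecast of 1.25 Å for C7-H7 came out right to the printed digit. On the oxygen side, the product has an H7-O9 separation of 0.98 Å at the path's end. The optimised transition state has H7-O9 measuring 1.34 Å. The forecast of 1.30 Å for H7-O9 ended up 0.04 Å too short. Only one starting conformer and arrangement of the partners was followed. Zero-point energy is left out of the electronic energies, while a hydrogen moves in this step. Not drawn is a hydrogen bond at the end, from the former H7 to a nitrogen (one bond from C7).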